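In `Clc1ccccc1[S@:4](=[O:9])[S:2][CH2:3]c1ccccc1>>Clc1ccccc1[S:4][OH:9].c1ccc([CH:3]=[S:2])cc1`, the groups on and next to the reacting atoms can be read off the drawing. S4 carries three substituents: O9, drawn with a double bond, S2, and a benzene ring whose chlorine stands on the carbon next to the one bonded to S4. S4 is also drawn as a stereocentre. S2 has two neighbours, S4 and C3. C3 is a methylene carbon bearing a phenyl ring and two hydrogens, one of which is the named H3. Neither sulfur bears a hydrogen in the reactant, and neither does O9, so the hydrogens at C3 are the ones on a reacting atom.

As drawn, from left to right, this step is a syn elimination of a thiosulfinate over five centres, giving a thiocarbonyl compound and a sulfenic acid.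

Two bonds break, H3-C3 and S2-S4, and one forms, H3-O9. C3-S2 rises to a double bond, and S4-O9 drops to a single bond. At the saddle point, the reacting atoms S4, O9, H3, C3 and S2 form a ring of five atoms. The loss of S2-S4 leaves two separate molecules. In `[OH:9][S:4]c1ccccc1Cl`, O9 now bears the former H3, and S4 has two neighbours, the chlorinated ring and O9. In `[S:2]=[CH:3]c1ccccc1`, C3 now bears the phenyl ring and one hydrogen, and S2 is a terminal sulfur with C3 as its one neighbour.

The two barriers are taken from the reactant at its lowest located minimum; one level serves throughout, B3LYP-D3(BJ)/def2-SVP, for geometries and harmonic frequencies too; free energies are for an ideal gas at 1 atm, 298.15 K; in this class one molecule passes through the saddle point. The Gibbs free energy of activation is the electronic barrier plus the changes in zero-point energy and thermal enthalpy, plus the entropy term, which is minus the temperature times the change in entropy. For this step the calculation gives 13.7 kcal/mol in electronic energy and 10.6 kcal/mol in free energy: its correction is -3.1 kcal/mol. The median of the corrections over 96 counted steps of this class is -3.2 kcal/mol; between -4.1 kcal/mol and -2.8 kcal/mol lie four of five; the step told here lies inside that range. An estimate for a further step of the class: its electronic barrier with 3.2 kcal/mol taken off, give or take 0.9 kcal/mol; at least four counted steps in five bear that out. Checked on this step itself: 10.5 kcal/mol from the rule, 10.6 kcal/mol from the calculation, a distance of 0.1 kcal/mol, inside the margin. A basis as small as def2-SVP describes oxidised sulfur poorly. On the same geometries the more reliable ωB97M-V/def2-TZVP gives this step an electronic barrier of 24.7 kcal/mol.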